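Start with the nitrone, `COC(=O)C[N+:4](=[CH2:9])[O-:6]`. C9 is a bare methylene end: it carries two hydrogens and a double bond to N4. N4 has the formal plus charge, O6 the formal minus charge, and the third group on N4 is a methylene arm that ends in the methyl ester. Neither C9 nor O6 carries a substituent of its own. The alkyne is `COC[C:3]#[CH:7]`. C7 is the terminal carbon and has one hydrogen; C3 has the methoxymethyl group, with the ether oxygen one carbon away from it.

C9, N4 and O6 add across C3-C7, and two orientations are possible. Two bonds form on each path, C9-N4 drops to a single bond, and the product is a ring of five atoms with one double bond between C3 and C7. I name the paths by where the substituted carbon C3 ends up. In the substituted carbon at carbon path, C9-C3 and O6-C7 form: `COC(=O)C[N+:4](=[CH2:9])[O-:6].COC[C:3]#[CH:7]>>COC[C:3]1=[CH:7][O:6][N:4](CC(=O)OC)[CH2:9]1`. In the substituted carbon at oxygen path, C9-C7 and O6-C3 form: `COC(=O)C[N+:4](=[CH2:9])[O-:6].COC[C:3]#[CH:7]>>COC[C:3]1=[CH:7][CH2:9][N:4](CC(=O)OC)[O:6]1`.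

The forecaster reasoned that the bond from C9 would be the part sensitive to neighbouring groups. It argued that placing C3 next to O6 would keep the substituted centres apart, but it was mistaken to count this as a difference: C9 has no substituent, and C3 ends up the same number of bonds from the substituted N4 on either path. It argued that the other arrangement would set the methoxymethyl group against the forming C9-C3 bond, and that the eclipsing should cost some energy. The forecaster also reasoned that the ether oxygen would pull electron density from the alkyne, and that this would make C7 the better partner for C9 and C3 the better partner for O6. The forecaster expected that the two barriers would be close because of the bare methylene end at C9. The forecaster judged that both arguments pointed the same way. The forecaster expected that the path with the substituted carbon at oxygen would have the lower barrier, and it guessed a figure for the gap.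

Unless something else is named, an energy here is an electronic energy at ωB97M-V/def2-TZVP on geometries from B3LYP-D3(BJ)/def2-SVP in the gas phase, and a barrier is counted from the separated molecules. The blind forecast that the substituted carbon at oxygen path would have the lower barrier holds: the barrier in electronic energy above the separated molecules at ωB97M-V/def2-TZVP//B3LYP-D3(BJ)/def2-SVP in the gas phase on the substituted carbon at oxygen path, 8.5 kcal/mol, is lower than that on the substituted carbon at carbon path, 9.9 kcal/mol. Now the margin: the blind forecast of 1.5 kcal/mol for the gap by which the substituted carbon at oxygen path would lie below the other, both barriers taken in electronic energy above the separated molecules at ωB97M-V/def2-TZVP//B3LYP-D3(BJ)/def2-SVP in the gas phase, came out 0.1 kcal/mol too large, which counts as a hit.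

Next, the saddle points themselves. At each transition state the reacting atoms form a ring of five atoms. Bond orders are Wiberg bond orders in the IAO basis, at B3LYP-D3(BJ)/def2-SVP.

Take the pair C9-C3 and O6-C7. C9-C3 has covered 32% of the way to its product bond order at the transition state of the substituted carbon at carbon path, and O6-C7 has covered 29% of the way to its product bond order. At the transition state of the substituted carbon at carbon path, C9-C3 and O6-C7 are about equally far along.

Now the pair C9-C7 and O6-C3. C9-C7 has covered 34% of the way to its product bond order at the transition state of the substituted carbon at oxygen path, and O6-C3 has covered 25% of the way to its product bond order.

Time for the verdict on the two paths. The substituted carbon at oxygen path is favoured over the substituted carbon at carbon path, of the paths computed: the barrier in electronic energy above the separated molecules at ωB97M-V/def2-TZVP//B3LYP-D3(BJ)/def2-SVP in the gas phase of the substituted carbon at carbon path lies 1.4 kcal/mol above that of the substituted carbon at oxygen path.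

What sets the two saddle points apart? How far have the forming bonds come overall? The mean share of their change in bond order that the two forming bonds have made at the transition state of the substituted carbon at oxygen path, 30%, and that at the transition state of the substituted carbon at carbon path, 31%, are about the same. And how evenly do they move? The synchronicity at the transition state of the substituted carbon at carbon path, 0.96, is larger than that at the transition state of the substituted carbon at oxygen path, 0.85. Where on the path do the saddle points sit? The transition state is early in both paths.

And the two ring products? The reaction energy in electronic energy between the separate, relaxed molecules of the two sides at ωB97M-V/def2-TZVP//B3LYP-D3(BJ)/def2-SVP in the gas phase on the substituted carbon at oxygen path, -55.7 kcal/mol, and that on the substituted carbon at carbon path, -54.9 kcal/mol, are about the same.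

One last comparison of the barriers, to keep beside the earlier pair: the barrier in electronic energy above the separated molecules at B3LYP-D3(BJ)/def2-SVP in the gas phase on the substituted carbon at oxygen path, 1.6 kcal/mol, is lower than that on the substituted carbon at carbon path, 3.1 kcal/mol.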